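Two ester groups flank the reacting atoms in `CCOC(=O)[C:7](=[CH2:5])[C:9](C(=O)OC)=[N+:8]=[N-:1]>>CCOC(=O)[C:7]1=[C:9](C(=O)OC)[N:8]=[N:1][CH2:5]1`: the ethyl ester stands on C7 and the methyl ester on C9. C9 also carries the diazo group, whose central atom N8 bears a formal positive charge and whose terminal atom N1 bears a formal negative charge. C7 carries the methylene end, C5, through a double bond, and a single bond joins C7 to C9. Read along the skeleton, the five atoms C5, C7, C9, N8 and N1 form an open chain, with hydrogen only on C5 and an ester group on each of the two inner carbons. The chain has two free ends: the methylene carbon C5 and the terminal nitrogen N1. A bond between those two ends closes a ring, so the reactant can turn into its isomer with no partner and no lost fragment. Both nitrogen atoms stay in the molecule, and the product is a five-membered ring of three carbons and two nitrogens. One bond forms, C5-N1, and no bond breaks. In the same step C5-C7 and C9-N8 drop to single bonds and C7-C9 rises to a double bond. The ring carbon-carbon double bond of the drawn product therefore lies between the two ester-bearing carbons, and C5 keeps its two hydrogens as a ring methylene between C7 and N1. N8 and N1 are doubly bonded to each other in both drawings, and the formal charges of the diazo group are gone from the product. What the drawings leave open is the height of the barrier to this closure.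

Each number in a solvent rests on single points at the gas-phase geometries, in electronic energy at B3LYP-D3(BJ)/def2-SVP, and is set against the gas phase; the barrier is counted from the minimum at the reactant end of the path; up to 0.5 kcal/mol counts as about the same. The calculation finds a barrier of 29.2 kcal/mol in the gas phase. For acetonitrile, the conductor-like model raises the barrier by 0.1 kcal/mol; SMD lowers it by 0.9 kcal/mol: the first counts as about the same as in the gas phase. For toluene, the conductor-like model leaves the barrier unchanged to the tenth of a kcal/mol; SMD lowers it by 0.8 kcal/mol: the first counts as about the same as in the gas phase. Between the two solvents in the conductor-like model the barrier differs by 0.1 kcal/mol, which counts as about the same. Charges are IAO charges. The labelled atoms are, as drawn, C5, C7, C9, N8 and N1, the chain from the methylene carbon to the terminal nitrogen; at them C5-N1 forms, C5-C7 and C9-N8 drop to single bonds and C7-C9 rises to a double bond, while N8-N1 is drawn double on both sides. The labelled atoms bear 0.22 e less charge, whatever its sign, at the transition state than at the reactant end of the path. In every 100 steps computed alike whose labelled atoms bear over 0.10 e less charge, signs aside, at the transition state, acetonitrile in the conductor-like model lowers the barrier in 31, raises it in 34 and leaves it about the same in 35: this step belongs to the 35 with about the same barrier; in SMD acetonitrile lowers this step's barrier.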